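As drawn, `CC(C)C[C@@H:7]([C:5]#[CH:3])[O:9][CH:8]=[CH2:2]>>CC(C)C[CH:7]=[C:5]=[CH:3][CH2:2][CH:8]=[O:9]` places four substituents on C7: a hydrogen, an isobutyl group, an ethynyl group attached through C5, and the ether oxygen O9. The isobutyl group joins C7 through a methylene carbon, and none of its atoms is among the reacting atoms. The ethynyl group ends in C3, which bears one hydrogen. O9 links C7 to a vinyl group, whose inner carbon C8 bears one hydrogen and whose outer carbon C2 is a methylene end. The reactant `[CH:3]#[C:5][C@H:7](CC(C)C)[O:9][CH:8]=[CH2:2]` is an open chain with C7 drawn as a stereocentre. The step drawn here, read from left to right, is a propargyl Claisen-type [3,3]-sigmatropic rearrangement to an allene.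

The reacting atoms run in a chain from C3 through C5, C7, O9 and C8 to C2. The two ends of this chain, C2 and C3, are unbonded in the reactant, and at the saddle point the six reacting atoms form a ring. C2-C3 forms as the new carbon-carbon bond, and O9-C7 breaks. One bond thus forms and one bond breaks. C8-O9 rises to a double bond, and C7-C5 rises to a double bond. C2-C8 drops to a single bond. C5-C3, a triple bond in the reactant, is a double bond in the product. The product `CC(C)C[CH:7]=[C:5]=[CH:3][CH2:2][CH:8]=[O:9]` is an open chain with an allene at C7, C5 and C3 and an aldehyde at C8. C7 now bears a hydrogen and the isobutyl group, C3 a hydrogen and the methylene carbon C2, and C8 a hydrogen and the oxygen O9.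

Counted from the reactant at its lowest located minimum: electronic energies, gas phase, geometries from B3LYP-D3(BJ)/def2-SVP throughout. Between M06-2X/def2-TZVP and ωB97M-V/def2-TZVP this step's barrier moves by -1.2 kcal/mol: from 34.2 kcal/mol to 33.0 kcal/mol. The 112 steps of its class computed alike show -1.2 kcal/mol in the median for that change, eight of ten between -1.8 kcal/mol and -0.9 kcal/mol: this step lies inside that span. The barrier at M06-2X/def2-TZVP with the class's median added came within 0.6 kcal/mol of the barrier at ωB97M-V/def2-TZVP in eight of ten or more of these steps: allow for as much on a next step of the class. For this step the sum is 33.0 kcal/mol and the barrier at ωB97M-V/def2-TZVP 33.0 kcal/mol: 0.0 kcal/mol apart, within the allowance.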